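`[CH2:1]=[N+:2]=[N-:4].C1CC1[C:3]#[CH:8]>>C1CC1[C:3]1=[CH:8][N:4]=[N:2][CH2:1]1`

`CC[CH:1]=[N+:2]=[N-:4].C1CC1[C:3]#[CH:8]>>CC[C@@H:1]1[N:2]=[N:4][CH:8]=[C:3]1C1CC1`

Taken from left to right as drawn, each of the two reactions is a 1,3-dipolar cycloaddition of a diazo compound to an alkyne.

One change separates the two: C1 bears two hydrogens in the hydrogen member, and one hydrogen plus an ethyl group in the ethyl member. Left-hand side, both members: a diazo compound, with C1 double-bonded to N2 and N2 double-bonded to N4, positive formal charge on N2, negative on N4, and a separate alkyne, C3 triple-bonded to C8, with a cyclopropyl ring on C3 and a hydrogen on C8. Right-hand side: one neutral molecule holding a ring of five atoms, C1, N2, N4, C8, C3 in that order. New in it are C1-C3 and N4-C8, so the two reactants are joined at both ends of the three-atom diazo chain. C1-N2 drops to a single bond. C3-C8, triple on the left, is double on the right. The formal charges on N2 and N4 are gone, and no bond breaks. The ethyl group sits directly on C1, an atom whose bonds change, on both sides of the reaction. On the right-hand side C1 is the ring carbon between N2 and C3, and in the ethyl member it is a stereocentre, drawn as one configuration.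

A difference of 1.0 kcal/mol or less is too close to call; above that, the lower reaction energy is the more negative or less positive one; for both members the reaction energy is taken between the separate, relaxed molecules of the two sides, right-hand side less left-hand side; the structures of reactants and products were optimised once, at B3LYP-D3(BJ)/def2-SVP, and both levels use them; the four reaction energies are electronic energies, computed for the gas phase.

The reaction energies at B3LYP-D3(BJ)/def2-SVP are -54.1 kcal/mol (the hydrogen member) and -56.8 kcal/mol (the ethyl member); the two differ by 2.7 kcal/mol, with the ethyl member the lower.

For the reaction energy at B3LYP-D3(BJ)/def2-TZVP the calculation returns -49.3 kcal/mol for the hydrogen member and -51.3 kcal/mol for the ethyl member; the difference comes to 2.0 kcal/mol, and the lower value belongs to the ethyl member.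

Subtracting the hydrogen member's reaction energy from the ethyl member's gives the energy of a formal exchange: the ethyl member's reaction forwards, the hydrogen member's backwards.

The hydrogen member's reaction energy shifts by +4.8 kcal/mol between B3LYP-D3(BJ)/def2-SVP and B3LYP-D3(BJ)/def2-TZVP; the ethyl member's shifts by +5.5 kcal/mol; with its sign, the difference is -2.7 kcal/mol before and -2.0 kcal/mol after the change, 0.7 kcal/mol apart.

In this class, where 566 pairs of 491 reactions are counted, this change of level shifts a reaction energy by 5.3 kcal/mol and the difference within a pair by 0.6 kcal/mol, median sizes; in eight pairs out of ten the difference changes by at most 1.2 kcal/mol; a lower member is named at B3LYP-D3(BJ)/def2-SVP in 448 pairs; at B3LYP-D3(BJ)/def2-TZVP that member stays lower in 390, gives way in 3, and the call is too close in 55; this pair is one of the pairs counted for the class.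

Looking ahead to the next pair of this class, the difference at B3LYP-D3(BJ)/def2-SVP serves as the estimate at B3LYP-D3(BJ)/def2-TZVP, to within 1.2 kcal/mol eight times out of ten; of the 448 ranked pairs the ranking survives in 390; one reaction energy alone shifts by 5.3 kcal/mol in the median, at least double the 0.6 kcal/mol of a difference; agreement between the two settings is counted; the accuracy of either level is a separate matter.

The rule, applied to this pair, misses by 0.7 kcal/mol, within the 1.2 kcal/mol allowed; the ethyl member stays the lower member, at B3LYP-D3(BJ)/def2-SVP and at B3LYP-D3(BJ)/def2-TZVP.

How often such an estimate holds was counted on some computed cases of the class; for further cases it may hold less often.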